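In `CN(C)C(=O)C1CC[C:6](=[O+:9][O-:5])CC1>>CN(C)C(=O)C1CC[C:6]2(CC1)[O:9][O:5]2` the groups on the reacting atoms can be read directly: C6 stands between two methylene groups of its carbocycle and bears a double bond to O9, and O9 in turn carries O5 by a single bond. As drawn, from left to right, this step is a closure of a carbonyl oxide to a dioxirane. In the reactant, O9 holds the formal positive charge and the terminal atom O5 the formal negative charge. The carbocycle has six members. Its carbon three bonds away from C6, in either direction round the ring, bears the dimethylamide group, whose nitrogen holds two methyl groups, and C6 itself bears no hydrogen. C6-O5 forms, between two atoms that O9 already links. C6-O9 drops to a single bond. The product `CN(C)C(=O)C1CC[C:6]2(CC1)[O:9][O:5]2` has a new three-membered ring of one carbon and two oxygens, spiro-joined to the carbocycle; C6 now bears both oxygens by single bonds, and both oxygens are neutral as drawn. In this class one molecule passes through the saddle point; level, geometries and harmonic frequencies: B3LYP-D3(BJ)/def2-SVP, gas phase; both barriers count from the reactant at its lowest located minimum. The zero-point energy is the vibrational energy left at absolute zero; the saddle point's share less the starting point's is added to the electronic barrier. A barrier of 22.5 kcal/mol with zero-point energy stands beside this step's electronic barrier of 23.2 kcal/mol: the correction is -0.7 kcal/mol. A median correction of -0.9 kcal/mol comes from 32 counted steps of the class; the range -1.4 kcal/mol to -0.7 kcal/mol covers four of five; the step told here lies at the upper end of that range. With 0.9 kcal/mol taken off, the electronic barrier met the barrier with zero-point energy within 0.5 kcal/mol in at least four of five counted steps; the same serves for a further step of the class. For this step the median correction gives 22.3 kcal/mol, the computed barrier 22.5 kcal/mol: a gap of 0.2 kcal/mol, inside the margin.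

How often such an estimate holds was counted on some computed cases of the class; for further cases it may hold less often.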